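`C[C:9](C)=[C:1](N)[CH2:2][CH:7]=O`

A: Start with the ring in which the bonds change. At the saddle point the reacting atoms C9, C1, C2 and C7 form a ring of four atoms. The reactant is `C[C:9](C)=[C:1](N)[CH2:2][CH:7]=O`, and the formyl carbon C7 is bonded to the methylene carbon C2.

B: And where is C7 bonded in the product?

A: In `C[C:9](C)([CH:7]=O)[C:1](N)=[CH2:2]` it is bonded to C9, the carbon that bears the two methyl groups. So C9-C7 forms and C2-C7 breaks. C1, which bears the amino group, is bonded to C2 and to C9 throughout.

B: Then the double bond has to move across C1 as well.

A: Yes. C1-C9 drops to a single bond and C2-C1 rises to a double bond. C9 becomes a carbon with four carbon neighbours, and C2 becomes a terminal methylene end.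

B: One formyl group moves from one end of a three-carbon unit to the other end. How high is the saddle point for that, and how does the number depend on the level chosen?

A: A convention is needed before any energy: energies are given in electronic energy at B3LYP-D3(BJ)/def2-SVP in the gas phase, unless something else is named, and a barrier is counted from the minimum at the reactant end of the path. The saddle point and the minima on both sides were optimised there, and every other level is a single point on those structures.

B: Begin with the geometry's own level, then.

A: The computed path has a barrier of 43.4 kcal/mol in electronic energy above the minimum at the reactant end of the path at B3LYP-D3(BJ)/def2-SVP in the gas phase. Its two end minima are linked by a reaction energy in electronic energy between the minima at the two ends of the path at B3LYP-D3(BJ)/def2-SVP in the gas phase that comes to -0.1 kcal/mol.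

B: What if the dispersion correction is left out and the basis set is kept?

A: The single points yield a barrier of 44.2 kcal/mol in electronic energy above the minimum at the reactant end of the path at B3LYP/def2-SVP//B3LYP-D3(BJ)/def2-SVP in the gas phase. Against the starting level, going from B3LYP-D3(BJ)/def2-SVP to B3LYP/def2-SVP//B3LYP-D3(BJ)/def2-SVP, in electronic energy in the gas phase, moves the barrier, counted from the minimum at the reactant end of the path, by 0.8 kcal/mol, which counts as about the same. For the two ends this level has a reaction energy in electronic energy between the minima at the two ends of the path at B3LYP/def2-SVP//B3LYP-D3(BJ)/def2-SVP in the gas phase that comes to 1.6 kcal/mol.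

B: Next the two levels with the triple-zeta basis set. Which one comes next?

A: The hybrid meta functional. Here the step shows a barrier of 41.1 kcal/mol in electronic energy above the minimum at the reactant end of the path at M06-2X/def2-TZVP//B3LYP-D3(BJ)/def2-SVP in the gas phase, and going from B3LYP-D3(BJ)/def2-SVP to M06-2X/def2-TZVP//B3LYP-D3(BJ)/def2-SVP, in electronic energy in the gas phase, lowers the barrier, counted from the minimum at the reactant end of the path, by 2.4 kcal/mol. The ends of the path are joined by a reaction energy in electronic energy between the minima at the two ends of the path at M06-2X/def2-TZVP//B3LYP-D3(BJ)/def2-SVP in the gas phase that comes to -1.5 kcal/mol.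

B: And the range-separated one, what does it say of the two minima and of the saddle point?

A: For the minima it comes out with a reaction energy in electronic energy between the minima at the two ends of the path at ωB97M-V/def2-TZVP//B3LYP-D3(BJ)/def2-SVP in the gas phase that comes to -1.5 kcal/mol. For the saddle point we obtain a barrier of 42.2 kcal/mol in electronic energy above the minimum at the reactant end of the path at ωB97M-V/def2-TZVP//B3LYP-D3(BJ)/def2-SVP in the gas phase.

B: And its shift against the level of the geometry?

A: In the calculation, going from B3LYP-D3(BJ)/def2-SVP to ωB97M-V/def2-TZVP//B3LYP-D3(BJ)/def2-SVP, in electronic energy in the gas phase, lowers the barrier, counted from the minimum at the reactant end of the path, by 1.3 kcal/mol.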